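Which bonds have to be made and broken in `C/[N:9]=[CH:2]/[CH:3]=[CH:6]\[O:8][Si:4](C)(C)c1ccoc1>>C[N:9](/[CH:2]=[CH:3]\[CH:6]=[O:8])[Si:4](C)(C)c1ccoc1`?

The step drawn here, read from left to right, is a 1,5-shift of a silyl group from oxygen to nitrogen.

The one bond to make is N9-Si4, and the one bond to break is O8-Si4. Both belong to the same silicon atom: Si4 is bonded to O8 in the reactant and to N9 in the product.

Now read the reactant along the chain that links those two atoms. N9 carries a methyl group and is double-bonded to C2, so this end of the molecule is an imine. C2 bears one hydrogen and a single bond to C3. C3 also bears one hydrogen and is double-bonded to C6. C6 bears one hydrogen and a single bond to O8, and O8 is bonded to Si4, so the other end is a silyl enol ether. As drawn, C2 and O8 stand cis across the C3-C6 double bond.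

Si4 has four substituents: O8, two methyl groups and a furan ring. That ring has four carbons and one oxygen, and Si4 is attached to a ring carbon that is not a neighbour of the ring oxygen. None of the bonds within the furan ring or the methyl groups changes.

The chain between N9 and O8 changes as well. N9-C2 drops to a single bond, and C2-C3 rises to a double bond. C3-C6 drops to a single bond, and C6-O8 rises to a double bond.

The product is an aldehyde at C6, with O8 bound to C6 alone. N9 now bears the methyl group, C2 and Si4, and N9 and C6 stand cis across the new C2-C3 double bond.

Both barriers count from the reactant at its lowest located minimum, at B3LYP-D3(BJ)/def2-SVP, with geometries and harmonic frequencies of that level, as an ideal gas at 298.15 K and 1 atm; in this class one molecule passes through the saddle point.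

From electronic to Gibbs free energy a barrier adds three changes: zero-point energy, thermal enthalpy, and entropy times minus the temperature.

In electronic energy 7.6 kcal/mol, in free energy 11.1 kcal/mol: this reaction's correction comes to +3.5 kcal/mol.

By itself the entropy term is +3.7 kcal/mol: on one molecule's way to the saddle point, translation and nearly all rotation stay as they were.

46 reactions counted for the class: a median correction of +2.3 kcal/mol, four in five between +1.7 kcal/mol and +3.6 kcal/mol; here it lies inside that range.

For a further reaction of the class: its electronic barrier plus 2.3 kcal/mol, margin 1.3 kcal/mol: enough in at least four of five counted reactions.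

This reaction's own sum, 9.9 kcal/mol, misses the computed 11.1 kcal/mol by 1.2 kcal/mol: inside the margin.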